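The step is drawn as `Fc1ccc([C:5]#[N+:9][CH2-:2])cc1.[CH:8]#[CH:4]>>Fc1ccc([C:5]2=[N:9][CH2:2][CH:4]=[CH:8]2)cc1`. On the left, C5 bears a para-fluorophenyl group and a triple bond to N9, which carries the formal positive charge. N9 also holds the methylene end C2, which carries the formal negative charge. The partner `[CH:8]#[CH:4]` has one hydrogen on each of C4 and C8 and no other substituent. Two bonds must form, C5-C8 and C2-C4. The product `Fc1ccc(C2=NCC=C2)cc1` contains a five-membered ring.

As drawn, from left to right, this step is a 1,3-dipolar cycloaddition of a nitrile ylide to an alkyne.

The forecaster judged the dipole to be high in energy, and it reasoned that this should keep the barrier low. The aryl group on C5 should temper the dipole slightly through conjugation, and the fluorine should change little. The forecaster expected acetylene to give no help, having no substituents on its carbons. Bending the linear dipole and bending acetylene should each cost part of the barrier. The forecaster expected a very negative reaction energy, with two pi bonds traded for two single bonds. The charge-separated ylide should also be quenched into a neutral cyclic imine, and the new ring double bond should gain from conjugation with the carbon-nitrogen double bond.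

Now the height of the climb. To put figures on it, unless the sentence names something else, read every energy as electronic energy at ωB97M-V/def2-TZVP on geometries from B3LYP-D3(BJ)/def2-SVP in the gas phase and every barrier as measured from the separated molecules. The calculation gives a 7.5 kcal/mol barrier at ωB97M-V/def2-TZVP//B3LYP-D3(BJ)/def2-SVP in the gas phase, in electronic energy, above the separated molecules. The blind forecast of 6.0 kcal/mol for the barrier in electronic energy above the separated molecules at ωB97M-V/def2-TZVP//B3LYP-D3(BJ)/def2-SVP in the gas phase came out 1.5 kcal/mol too low, which counts as a hit.

A second starting point lies at the reactant end of the path, where the two partners sit together as a complex. From there the climb comes to an 11.2 kcal/mol barrier at ωB97M-V/def2-TZVP//B3LYP-D3(BJ)/def2-SVP in the gas phase, in electronic energy, above the complex of the two partners. The two zeros can also be set side by side on the geometries' own footing. Counted from the complex of the two partners the barrier in electronic energy at B3LYP-D3(BJ)/def2-SVP in the gas phase is 4.6 kcal/mol higher than counted from the separated molecules. One caution: in a basis of this size each partner borrows the other's basis functions once the two are close, which lowers the complex and the transition state by a few kcal/mol against the separated molecules (basis-set superposition).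

The structures can stay fixed while the method changes. Level after level on the same structures (the saddle point and the minima on both sides, from B3LYP-D3(BJ)/def2-SVP), the barrier in electronic energy above the separated molecules in the gas phase reads 4.9 kcal/mol at B3LYP-D3(BJ)/def2-SVP, 7.3 kcal/mol at M06-2X/6-311+G(d,p), 6.0 kcal/mol at M06-2X/6-31G(d), 3.9 kcal/mol at PBE0-D3(BJ)/def2-SVP and 7.5 kcal/mol at ωB97M-V/def2-TZVP. Two comparisons with the first of these values remain. In electronic energy in the gas phase, the change from B3LYP-D3(BJ)/def2-SVP to M06-2X/6-311+G(d,p)//B3LYP-D3(BJ)/def2-SVP raises the barrier, counted from the separated molecules, by 2.4 kcal/mol. In the second comparison, in electronic energy in the gas phase, the change from B3LYP-D3(BJ)/def2-SVP to PBE0-D3(BJ)/def2-SVP//B3LYP-D3(BJ)/def2-SVP moves the barrier, counted from the separated molecules, by 1.0 kcal/mol: the two values count as about the same.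

Where does the step lead? The path closes with a reaction energy of -93.9 kcal/mol at ωB97M-V/def2-TZVP//B3LYP-D3(BJ)/def2-SVP in the gas phase, in electronic energy, between the minima at the two ends of the path. Its ends also show a reaction energy of -90.6 kcal/mol at B3LYP-D3(BJ)/def2-SVP in the gas phase, in electronic energy, between the minima at the two ends of the path. The two sides come to a reaction energy of -97.5 kcal/mol at ωB97M-V/def2-TZVP//B3LYP-D3(BJ)/def2-SVP in the gas phase, in electronic energy, between the separate, relaxed molecules of the two sides. The blind forecast of -70.0 kcal/mol for the reaction energy in electronic energy between the separate, relaxed molecules of the two sides at ωB97M-V/def2-TZVP//B3LYP-D3(BJ)/def2-SVP in the gas phase came out 27.5 kcal/mol too high.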